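`C[C:9]#[CH:2].CC(C)C[S:1][OH:4]`

Which bonds have to be made and broken here, among C2, C9, S1, O4 and H4? Start from the reaction as drawn: `C[C:9]#[CH:2].CC(C)C[S:1][OH:4]>>CC(C)C[S@@:1]([C:9](C)=[CH2:2])=[O:4]`. As drawn, from left to right, this step is a syn addition of a sulfenic acid to an alkyne over five centres, giving the vinyl sulfoxide. What are you looking at on the left? One molecule is a terminal alkyne: C9 carries a methyl group, C2 carries one hydrogen, and C2-C9 is drawn as a triple bond. The other is the sulfenic acid, with S1 bound to an isobutyl group and to O4, and O4 bound to H4. On the right stands a single molecule, the vinyl sulfoxide. What is new there? C9-S1 forms. H4 passes from O4 to C2: C2-H4 forms, and O4-H4 breaks. C2-C9 is drawn as a double bond on that side, and the sulfur-oxygen bond, single on the left, is drawn double. C2 is now a methylene end, C9 bears the methyl group and S1, and S1 is drawn as a defined stereocentre.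

By reaction energy is meant the difference between the separate, relaxed molecules of the two sides; the two levels differ in how the energy is computed, not in the structures: the geometries are those of B3LYP-D3(BJ)/def2-SVP; electronic energies in the gas phase are used throughout. The reaction energy of this step is -18.9 kcal/mol at B3LYP/def2-SVP, -25.5 kcal/mol at B3LYP-D3(BJ)/def2-SVP: a shift of -6.6 kcal/mol. Over 339 counted steps of this class, the median shift is -6.9 kcal/mol, with eight of ten between -9.5 kcal/mol and -5.3 kcal/mol; this step is among those counted and lies inside that span. Given a further step of the class, the class's rule gives that step's reaction energy at B3LYP-D3(BJ)/def2-SVP as the one at B3LYP/def2-SVP less 6.9 kcal/mol; 2.6 kcal/mol is the margin, as far as that span reaches from the median; that margin is on the change of level alone. Applied to this step, the rule turns -18.9 kcal/mol into -25.8 kcal/mol (less 6.9 kcal/mol); the calculation at B3LYP-D3(BJ)/def2-SVP has -25.5 kcal/mol, a gap of 0.3 kcal/mol, inside the margin; without the median shift the two values lie 6.6 kcal/mol apart.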